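Both reactants, `O=[S:4]1(=O)[CH2:3][CH:6]=[CH:9][C@@H:8]1c1ccc(Cl)cc1` and `O=[S:4]1(=O)[CH2:3][CH:6]=[CH:9][C@H:8]1F`, are five-membered rings with a sulfonyl group as one ring member. The sulfur S4 is bonded to the methylene carbon C3 and to C8, and a drawn double bond joins C6 and C9 between them. The two reactants differ in one place: C8 bears a 4-chlorophenyl group in the first and a fluoro group in the second. In the reaction, C3-S4 and C8-S4 both break, sulfur dioxide leaves, and the four carbons remain as a diene, `[CH2:3]=[CH:6]/[CH:9]=[CH:8]\c1ccc(Cl)cc1` or `[CH2:3]=[CH:6]/[CH:9]=[CH:8]\F`. C3-C6 and C9-C8 rise to double bonds, and C6-C9 drops to a single bond. The varied group thus stands directly on an atom that loses its bond to sulfur.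

From the structures one would expect the 4-chlorophenyl group to conjugate with the pi system developing over C8, C9, C6 and C3. That stabilization should be missing in the reactant, where the ring would sit on a saturated carbon. The forecaster reasoned that fluorine would prefer a tetrahedral carbon. It reasoned that turning C8 into a trigonal alkene carbon would cost energy, with no comparable stabilization from the fluorine. The forecaster concluded that the 4-chlorophenyl member would have the lower barrier and that a clear gap would separate the two members.

Energies are given in electronic energy at ωB97M-V/def2-TZVP//B3LYP-D3(BJ)/def2-SVP in the gas phase, unless something else is named, and a barrier is counted from the reactant at its lowest located minimum. The blind forecast that the 4-chlorophenyl member would have the lower barrier does not hold: the barrier in electronic energy above the reactant at its lowest located minimum at ωB97M-V/def2-TZVP//B3LYP-D3(BJ)/def2-SVP in the gas phase for the 4-chlorophenyl member, 34.4 kcal/mol, is higher than that for the fluoro member, 31.9 kcal/mol. On the size of the separation, the blind forecast of 4.0 kcal/mol for the gap by which the 4-chlorophenyl member would lie below the other, both barriers taken in electronic energy above the reactant at its lowest located minimum at ωB97M-V/def2-TZVP//B3LYP-D3(BJ)/def2-SVP in the gas phase, came out 6.5 kcal/mol too large. In the calculation, the barrier in electronic energy above the reactant at its lowest located minimum at ωB97M-V/def2-TZVP//B3LYP-D3(BJ)/def2-SVP in the gas phase of the 4-chlorophenyl member lies 2.5 kcal/mol above that of the fluoro member. For comparison, the barrier in electronic energy above the reactant at its lowest located minimum at B3LYP-D3(BJ)/def2-SVP in the gas phase for the 4-chlorophenyl member, 19.1 kcal/mol, is higher than that for the fluoro member, 17.5 kcal/mol.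

The transition states come next. The bond orders are of Wiberg's kind, in the IAO basis and the charges are IAO charges, at B3LYP-D3(BJ)/def2-SVP. The transition state is central in both members. The bond to look at now is the one on the carbon that carries the varied group. The share of its change in bond order that C8-S4 has made at the transition state of the 4-chlorophenyl member, 66%, is larger than that at the transition state of the fluoro member, 54%. At the methylene end of the ring, the two members are about the same in the share of its change in bond order that C3-S4 has made and the charge on C3, all at the transition state. The carbon bearing the group can be compared directly as well: the charge on C8 at the transition state of the fluoro member, 0.10 e, is more positive than that at the transition state of the 4-chlorophenyl member, -0.15 e. Where the step ends is a further point of comparison: the reaction energy in electronic energy between the separate, relaxed molecules of the two sides at ωB97M-V/def2-TZVP//B3LYP-D3(BJ)/def2-SVP in the gas phase for the fluoro member, 10.8 kcal/mol, is lower than that for the 4-chlorophenyl member, 15.9 kcal/mol.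

There remains S4, the atom that parts from both C3 and C8. The charge on S4 at the transition state of the 4-chlorophenyl member, 1.49 e, is more negative than that at the transition state of the fluoro member, 1.53 e. Does the charge on S4 at the transition state go along with the barrier here?

In this pair the lower barrier in electronic energy above the reactant at its lowest located minimum at ωB97M-V/def2-TZVP//B3LYP-D3(BJ)/def2-SVP in the gas phase goes with the more positive charge on S4 at the transition state.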